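The case begins with `[CH2:10]=[CH:6]CC(N)(N)[C:5]([OH:2])([OH:7])[OH:9]`, an open-chain molecule drawn with no ring and no formal charge. Its centre is a carbon that bears two amino groups and two carbon substituents. One substituent is an allyl group: a methylene carbon, then C6, which bears H6, then the terminal methylene carbon C10, with a double bond drawn between C6 and C10. The other substituent is C5, a carbon with three hydroxyl groups whose oxygens are O2, O7 and O9; the hydrogen on O9 is H9. Written with labels, the molecule is `NC(N)(C[CH:6]=[CH2:10])[C:5]([OH:2])([OH:7])[OH:9]`.

One atom, one label, from the first structure to the last: that is our bookkeeping. Among like atoms of a molecule the calculations do not say which one carries a label on. From the first structure to the last, by the labels: C10-H9, C6-O7, C6-C5 and O2-H6 are there at the end and were not at the start; O9-H9, C5-O7, C6-H6 and C5-O2 were there at the start and are not at the end. Which of these changes belongs to which of the two computed steps? What molecule stands between them? How high does each saddle point lie, and where does the last side stand against the starting one?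

The first step involves the allyl double bond and two of the three hydroxyl groups on C5. In step 1 C10-H9 and C6-O7 form and O9-H9 and C5-O7 break. The product is `CC(O)CC(N)(N)C(=O)O`, with labels `NC(N)(C[CH:6]([OH:7])[CH3:10])[C:5]([OH:2])=[O:9]`. Read off the drawing, O7 is bonded to C6 and the former H9 is bonded to C10. C10 has become a methyl carbon, and C6 is the carbon of a secondary alcohol that keeps H6. C5-O9 rises to a double bond and C6-C10 drops to a single bond. C5, with O9 as carbonyl oxygen and O2 as hydroxyl oxygen, is the carbon of a carboxylic acid group. Neither drawing holds a ring, and the carbon with the two amino groups takes no part in the bond changes.

At the saddle point the reacting atoms form a ring of six atoms: C10, H9, O9, C5, O7 and C6. What can be said of that one picture is how long each changing bond is and what bond order it has. Throughout, by bond order is meant the Wiberg bond order in the IAO basis, by charge the IAO charge, at B3LYP-D3(BJ)/def2-SVP on the data set's geometries. How far apart are the four pairs of atoms there? The optimised geometry shows 1.23 Å for C10-H9 and 2.07 Å for C6-O7 and 1.46 Å for O9-H9 and 1.55 Å for C5-O7 at the saddle point of step 1. For the two forming bonds the analysis finds C10-H9 with a bond order of 0.59 and C6-O7 with a bond order of 0.33. For the two breaking bonds it finds O9-H9 with a bond order of 0.26 and C5-O7 with a bond order of 0.72. The two bonds that change their order alone appear as C5-O9 with a bond order of 1.23 and C6-C10 with a bond order of 1.29.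

How high does this saddle point lie? What is given here are electronic energies, without zero-point or thermal corrections, at B3LYP-D3/TZVP in the gas phase, and a barrier counts from the side before its step, each molecule optimised on its own. Bond orders and charges are ours, at B3LYP-D3(BJ)/def2-SVP on the RGD1 data set's geometries; the energies, at B3LYP-D3/TZVP, are the set's own; it tied each saddle point to its reaction by a trained classifier and reports no path followed from any of them at a DFT level. The computed result is a barrier of 49.6 kcal/mol for step 1. Between the two sides there is a reaction energy of -17.9 kcal/mol for step 1.

The second step has `[CH3:10][CH:6]([OH:7])CC(N)(N)[C:5](=[O:9])[OH:2]` as its reactant. By the labels, C6 bears H6 and the hydroxyl oxygen O7, and C5 bears the hydroxyl oxygen O2 and the carbonyl oxygen O9; two carbons of the chain stand between C6 and C5. In step 2 C6-C5 and O2-H6 form and C6-H6 and C5-O2 break. The products are `CC1(O)CC(N)(N)C1=O` and `O`, two molecules, with labels `NC1(N)C[C:6]([OH:7])([CH3:10])[C:5]1=[O:9]` and `[OH2:2]`. The carbon-containing product holds a ring of four carbon atoms, where the reactant had none. In that ring C6 is bonded to C5. C6 has the hydroxyl oxygen O7, the methyl carbon C10 and two ring carbons as neighbours, and C5 is a ketone carbon with O9 as its oxygen. The second product is water, made up of the hydroxyl group of O2 and the former H6.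

At the saddle point of this step the reacting atoms form a ring of four atoms: C6, H6, O2 and C5. Its geometry has 2.14 Å for C6-C5 and 1.17 Å for O2-H6 and 1.55 Å for C6-H6 and 1.74 Å for C5-O2 at the saddle point of step 2. The forming pair appears as C6-C5 with a bond order of 0.31 and O2-H6 with a bond order of 0.46. The breaking pair appears as C6-H6 with a bond order of 0.29 and C5-O2 with a bond order of 0.52. What does this picture cost in energy? For this step the data set's energies give a barrier of 87.5 kcal/mol for step 2. Across the step there is a reaction energy of 36.9 kcal/mol for step 2. In the other direction there is a reverse barrier of 50.6 kcal/mol for step 2.

What does the profile look like when both steps are laid on one scale? We have joined these steps, which the data set holds as separate entries: one entry's product is the next entry's reactant, and its energies in the two entries agree within 0.05 kcal/mol. The numbers do not say that a molecule would take this road. The joined profile has the saddle point of step 1 lying 49.6 kcal/mol above the starting molecule. Next comes the product of step 1 lying 17.9 kcal/mol below the starting molecule. At that middle side two directions can be set side by side: the way on from the product of step 1, 87.5 kcal/mol to get over step 2's saddle point, is higher than the way back, 67.5 kcal/mol to get over step 1's. On the two barriers: the largest barrier, 87.5 kcal/mol, is step 2's, and no rise to a later saddle point is larger: judged by electronic energy, step 2 is the slowest step of this chain. For the height of that saddle point on the common scale, step 2's barrier, 87.5 kcal/mol, is counted from the product of step 1, which lies 17.9 kcal/mol below the starting molecule: so the saddle point of step 2 lies 69.6 kcal/mol above the starting molecule. As for the top of the profile, the highest point of this chain is the saddle point of step 2, 69.6 kcal/mol above the starting molecule. For the last side, this chain ends 19.0 kcal/mol above the starting molecule.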